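What happens at the reacting atoms in `C(C(=O)/C=C\C#CC#CC([CH:6]=[CH2:9])=O)CCCCCC.[CH:5]1CCCCC1>>C1C[CH:5]([CH2:9][CH:6]C(=O)C#CC#C/C=C\C(=O)CCCCCCC)CCC1`, and how high is the climb?

Let us begin with the groups. C6 carries the carbonyl group of the substrate and is double-bonded to C9, a methylene end. Beyond that carbonyl carbon runs a chain with two triple bonds. C5 is the radical carbon in the ring of the cyclohexyl radical. Between the two drawn sides, C9-C5 forms as a new bond and C9-C6 turns into a single bond. In the product as drawn, the radical center sits on C6.

As drawn, the step is an attack of a carbon radical at the methylene end of an alkene that bears a carbonyl group.

The forecaster pictured the radical as nucleophilic and the alkene as electron-poor. It reasoned that charge transfer from radical to alkene should lower the barrier noticeably. The forecaster argued that the large conjugated substrate should bind the radical by dispersion before reaction. It reasoned that this attraction should be partly lost at the saddle point, and that this loss should raise the barrier. The forecaster also expected a clearly exothermic step with an early transition state. An early transition state should keep the forming C9-C5 bond long, well beyond a normal single bond.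

Now to the calculated structures. The transition state has C9-C5 at 2.38 Å in the transition structure and C9-C6 measuring 1.35 Å in the transition state. The double bond of the reactant appears as C9-C6 measuring 1.33 Å at the path's start. In the product, the two bonds appear as C9-C6 measuring 1.48 Å at the product end of the path and C9-C5 measuring 1.55 Å at the product end.

The blind guess of 2.32 Å for C9-C5 at the saddle came out 0.06 Å too short.

So how high is the climb? For the energies, gas-phase electronic energy is meant, counted from the complex of the two partners. The energies and structures were taken from OrbMol v2 (a neural network potential). The calculation returns a 4.3 kcal/mol barrier. On the height of that climb, the blind guess of 6.5 kcal/mol for the barrier came out 2.2 kcal/mol too high. One arrangement and conformer of the partners was followed, and a lower one may exist.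

And the energy balance of the whole step? The calculation arrives at a reaction energy of -28.3 kcal/mol, between the path's two minima. The potential was built to copy ωB97M-V in def2-TZVPD.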